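The methoxymethyl member, as drawn: `COC(=O)[N:9]=[N+:1]=[N-:7].COC[CH:3]=[CH2:2]>>COC[C@@H:3]1[N:9](C(=O)OC)[N:1]=[N:7][CH2:2]1`. The carbamoyl member, as drawn: `COC(=O)[N:9]=[N+:1]=[N-:7].NC(=O)[CH:3]=[CH2:2]>>COC(=O)[N:9]1[N:1]=[N:7][CH2:2][C@@H:3]1C(N)=O`. As drawn, from left to right, either reaction is a 1,3-dipolar cycloaddition of an azide to an alkene.

Same in both members: the azide and the two alkene carbons that react. The azide is a chain of three nitrogens, N9, N1 and N7, with a formal plus charge on N1 and a formal minus charge on N7. N9 carries a methoxycarbonyl group. The alkene is terminal: C2 is a methylene end, and C3 carries one hydrogen and one substituent. Two bonds form, N9-C3 and N7-C2, and no bond breaks outright as drawn. C3-C2 drops to a single bond, and N9-N1 drops to a single bond.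

The one group that is changed sits on C3, itself a reacting atom at the end of the new bond to N9. In the methoxymethyl member, C3 carries a methylene carbon, which leads through an ether oxygen to a methyl group. In the carbamoyl member, C3 carries a carbonyl carbon bearing an amino group, making this alkene partner a primary amide.

Each product is a ring of five atoms, N9, N1, N7, C2 and C3, with a double bond between N1 and N7. C3 is a stereocentre in the ring and bears the changed group, next to N9 with its methoxycarbonyl group.

At 1.0 kcal/mol or less a gap counts as too close to call; every barrier below is an electronic energy at B3LYP-D3(BJ)/def2-SVP; both members' barriers are counted from the separated molecules; the energies in both media rest on the geometries optimised in the gas phase. The methoxymethyl member comes to a barrier of 10.6 kcal/mol in the gas phase, the carbamoyl member to one of 8.8 kcal/mol; between the two lies a gap of 1.8 kcal/mol, the carbamoyl member being the lower. The methoxymethyl member's barrier stands at 12.3 kcal/mol and the carbamoyl member's at 13.0 kcal/mol in a conductor-like polarizable continuum model of acetonitrile; at 0.7 kcal/mol apart the two are too close to call. With the change of medium the methoxymethyl member's barrier moves by +1.7 kcal/mol and the carbamoyl member's by +4.2 kcal/mol: the gap (the carbamoyl member's barrier less the methoxymethyl member's) goes from -1.8 kcal/mol to +0.7 kcal/mol and so moves by 2.5 kcal/mol. Across 490 counted pairs of 505 reactions in this class, 1.4 kcal/mol is the median size of a barrier's move and 0.5 kcal/mol that of a gap's; eight of ten gaps move by 1.1 kcal/mol or less; among the 278 pairs with a called gap in the gas phase the order is the same in the conductor-like model of acetonitrile for 228, the other way round for none and too close to call for 50; the count takes in this pair too. If a further pair of this class is in question, what the gap is in the gas phase serves as the estimate in the conductor-like model of acetonitrile, and eight of ten stay within 1.1 kcal/mol of that; the barriers themselves move at least twice as far: 1.4 kcal/mol in the median against 0.5 kcal/mol; how true the continuum model is lies outside these numbers. Here the gap moves by 2.5 kcal/mol, which is beyond the allowance of 1.1 kcal/mol; the order of the two is called in the gas phase and too close to call in the conductor-like model of acetonitrile.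

How often such an estimate holds was counted on some computed cases of the class; for further cases it may hold less often.

Outside that comparison, on the same geometries, the more reliable ωB97M-V/def2-TZVP gives gas-phase barriers of 18.1 kcal/mol for the methoxymethyl member and 17.3 kcal/mol for the carbamoyl member. By those values the two barriers are too close to rank. In acetonitrile, by the same solvent shifts as above, they become 19.8 kcal/mol for the methoxymethyl member and 21.5 kcal/mol for the carbamoyl member, so there the methoxymethyl member has the lower barrier.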